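`[CH2:3]=[N+:7]=[N-:8].COC(=O)[C:6]#[C:4]C(F)(F)F`

Two bonds have to be made: C3-C6 forms and N8-C4 forms. No bond of the drawn structures is broken outright. The partners are `[CH2:3]=[N+:7]=[N-:8]`, a chain of three heavy atoms running from the methylene carbon C3 through the positively charged N7 to the negatively charged terminal N8, and `COC(=O)[C:6]#[C:4]C(F)(F)F`, an alkyne whose carbon C6 bears the methyl ester group and whose carbon C4 bears the trifluoromethyl group. The whole change is written `[CH2:3]=[N+:7]=[N-:8].COC(=O)[C:6]#[C:4]C(F)(F)F>>COC(=O)[C:6]1=[C:4](C(F)(F)F)[N:8]=[N:7][CH2:3]1`. In the product `COC(=O)[C:6]1=[C:4](C(F)(F)F)[N:8]=[N:7][CH2:3]1` the methylene carbon C3 is attached to the ester-bearing C6, and N8 is attached to C4, the carbon with the trifluoromethyl group. Inside the partners the drawing changes as well. C3-N7 drops to a single bond. C6-C4, drawn triple in the alkyne, is drawn double in the product. N7-N8 is drawn double on both sides of the arrow. At the transition state the reacting atoms C3, N7, N8, C4 and C6 form a ring of five atoms.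

Several things are open. Does the path pass through one stage or through several? Where on it does the transition state lie? How high is the barrier? How far apart do the atoms of the two new bonds stand on the way up, and where do they stand when the ring has closed?

On the shape of the path, the path has a single stage. To follow the bonds a measure is needed: bond orders are Wiberg bond orders in the IAO basis. The energies need a convention too: what follows is electronic energy at B3LYP-D3(BJ)/def2-SVP in the gas phase wherever nothing else is named, with each barrier counted from the complex of the two partners.

The place to look on the reactant side is the pair of gaps between the ends of the three-atom chain and the two alkyne carbons. In the calculation, at 25% of the stretch of the path in which the bonds change the electronic energy at B3LYP-D3(BJ)/def2-SVP in the gas phase is 10.5 kcal/mol above the complex of the two partners, with C3-C6 at 2.36 Å (bond order 0.21), N8-C4 at 2.41 Å (0.16).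

The next thing to find is the top of the profile. Along this coordinate, the transition state lies at 32% of the stretch of the path in which the bonds change, and judged by how far the bond changes have come, the transition state is early. The energy at that point corresponds to a barrier of 11.0 kcal/mol in electronic energy above the complex of the two partners at B3LYP-D3(BJ)/def2-SVP in the gas phase. A single-point energy on the same geometry yields a barrier of 12.3 kcal/mol in electronic energy above the complex of the two partners at ωB97M-V/def2-TZVP//B3LYP-D3(BJ)/def2-SVP in the gas phase.

Beyond the top, each new bond can be followed by the point at which its change is at the midway mark. For the carbon-carbon bond, C3-C6 reaches half of its change at 46% of the stretch of the path in which the bonds change. For the nitrogen-carbon bond, N8-C4 reaches half of its change at 58% of that stretch.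

What remains is the product end, where the two contacts are to be read as ring bonds of the five-membered heterocycle. There, at 98% of the stretch of the path in which the bonds change the electronic energy at B3LYP-D3(BJ)/def2-SVP in the gas phase is 38.1 kcal/mol below the complex of the two partners, with C3-C6 at 1.52 Å (bond order 0.99), N8-C4 at 1.52 Å (1.02).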